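Look at `COc1ccc([C:7]#[N+:1][CH2-:6])cc1` and read along it with me. C7 carries the aromatic ring, with a methoxy group in the para position, and it stands next to N1, which bears a formal positive charge. On the far side of N1 sits C6, a methylene end with a formal negative charge. Now look at the partner, `O=C[CH:2]=[CH2:4]`. C2 carries the aldehyde group and is double-bonded to C4, a bare terminal methylene.

What has to happen? Two new carbon-carbon bonds must form, one at each end of the chain C7, N1, C6, while C7-N1 drops from a triple to a double bond and C2-C4 drops to a single bond. Either way the product holds a five-membered ring. Which end goes to which? That is the fork. The path called substituted carbon at substituted carbon forms C7-C2 and C6-C4: `COc1ccc([C:7]#[N+:1][CH2-:6])cc1.O=C[CH:2]=[CH2:4]>>COc1ccc([C:7]2=[N:1][CH2:6][CH2:4][C@@H:2]2C=O)cc1`. It ends in `COc1ccc([C:7]2=[N:1][CH2:6][CH2:4][C@@H:2]2C=O)cc1`, with C2 bonded directly to C7. The path called substituted carbon at unsubstituted carbon forms C7-C4 and C6-C2: `COc1ccc([C:7]#[N+:1][CH2-:6])cc1.O=C[CH:2]=[CH2:4]>>COc1ccc([C:7]2=[N:1][CH2:6][C@H:2](C=O)[CH2:4]2)cc1`. It ends in `COc1ccc([C:7]2=[N:1][CH2:6][C@H:2](C=O)[CH2:4]2)cc1`, with C2 bonded to C6.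

What would you expect from the structures alone? The forecaster reasoned that C6 was the nucleophilic end of the dipole and that C7 was the electrophilic end, which is probably mistaken: in a nitrile ylide like this one, the nucleophilic end is usually the nitrile carbon, C7. It reasoned that the para methoxy group would push electron density into the dipole. The forecaster expected the aldehyde group to concentrate the empty orbital of the alkene on C4, with a much smaller coefficient on C2. From these premises, the forecaster argued that the favourable orbital match would pair C6 with C4 and C7 with C2. It judged that the reverse pairing would give up this match. The forecaster expected that the substituted carbon at substituted carbon path would have the lower barrier.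

A word on the energies: barriers are counted from the separated molecules; unless something else is named they are given in electronic energy, in the gas phase, at ωB97M-V/def2-TZVP//B3LYP-D3(BJ)/def2-SVP. On the two barriers, the blind forecast that the substituted carbon at substituted carbon path would have the lower barrier does not hold: the barrier in electronic energy above the separated molecules at ωB97M-V/def2-TZVP//B3LYP-D3(BJ)/def2-SVP in the gas phase on the substituted carbon at substituted carbon path, -2.3 kcal/mol, and that on the substituted carbon at unsubstituted carbon path, -1.3 kcal/mol, are about the same.

Now you can open up the two transition states. One convention comes in here: charges are IAO charges and bond orders are Wiberg bond orders in the IAO basis, at B3LYP-D3(BJ)/def2-SVP. How far have the new bonds come? In the optimised structures, C7-C2 has covered 12% of the way to its product bond order at the transition state of the substituted carbon at substituted carbon path, and C6-C4 has covered 21% of the way to its product bond order. Turn to the other pairing: C7-C4 has covered 20% of the way to its product bond order at the transition state of the substituted carbon at unsubstituted carbon path, and C6-C2 has covered 11% of the way to its product bond order. Where do these saddle points sit on the way from reactants to products? The transition state is early in both paths.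

How far apart do the two barriers stand? As computed, the barrier in electronic energy above the separated molecules at ωB97M-V/def2-TZVP//B3LYP-D3(BJ)/def2-SVP in the gas phase of the substituted carbon at unsubstituted carbon path and that of the substituted carbon at substituted carbon path lie 1.0 kcal/mol apart, which counts as about the same. The substituted carbon at substituted carbon path and the substituted carbon at unsubstituted carbon path lie too close to name a winner.

What, then, can you see that differs between the two transition states? Compare the charges, atom by atom. Start at the carbon that carries the aromatic ring, where the charge on C7 at the transition state of the substituted carbon at substituted carbon path, 0.06 e, is more positive than that at the transition state of the substituted carbon at unsubstituted carbon path, 0.03 e. At the methylene end of the chain, the charge on C6 at the transition state of the substituted carbon at substituted carbon path, -0.26 e, is more negative than that at the transition state of the substituted carbon at unsubstituted carbon path, -0.23 e. And the two carbons of the partner? Where C7 bonds to C2, they carry -0.21 e on C2 at the transition state of the substituted carbon at substituted carbon path and -0.27 e on C4. Where C7 bonds to C4, they carry -0.23 e on C2 at the transition state of the substituted carbon at unsubstituted carbon path and -0.25 e on C4.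

And the products of the two paths? For these two rings, the reaction energy in electronic energy between the separate, relaxed molecules of the two sides at ωB97M-V/def2-TZVP//B3LYP-D3(BJ)/def2-SVP in the gas phase on the substituted carbon at substituted carbon path, -75.5 kcal/mol, and that on the substituted carbon at unsubstituted carbon path, -76.4 kcal/mol, are about the same.

How does the gap look at the level used for the geometries? Read this comparison beside the one you have already seen. The calculation finds that the barrier in electronic energy above the separated molecules at B3LYP-D3(BJ)/def2-SVP in the gas phase on the substituted carbon at substituted carbon path, -7.0 kcal/mol, is lower than that on the substituted carbon at unsubstituted carbon path, -5.0 kcal/mol.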